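In `C[BH-:1](C)[N+:5](C1CC1)=[CH2:6]>>C[B:1](C)[N:5](C1CC1)[CH3:6]`, boron B1 carries two methyl groups and the hydrogen H1, and nitrogen N5 carries a cyclopropyl group. B1 and N5 are bonded to each other, and a double bond joins N5 to the methylene carbon C6. As drawn, B1 has a formal negative charge and N5 a formal positive charge.

The step drawn here, read from left to right, is a hydride shift from boron to carbon in the Lewis adduct of a borane and an imine. The step starts from the Lewis adduct of the borane and the imine, and the B-N bond stays; the saddle point and the path are computed here for that adduct alone, in the gas phase.

Which bonds change between these atoms? H1 passes from B1 to C6: the B1-H1 bond breaks and the H1-C6 bond forms. The C6-N5 bond drops to a single bond.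

What does the product look like? C6 ends as a methyl group on N5. B1 has three neighbours, and neither B1 nor N5 bears a formal charge.

The zero of every barrier is the reactant at its lowest located minimum; no structure was relaxed in a solvent model: each such model acts on the gas-phase geometries as they are; all barriers rest on electronic energies from B3LYP-D3(BJ)/def2-SVP. From the gas phase to a conductor-like polarizable continuum model of toluene this step's barrier goes from 27.7 kcal/mol to 29.0 kcal/mol: a change of +1.3 kcal/mol. Taking the 108 counted steps of the class together, the same change of medium shifts the barrier by +1.4 kcal/mol in the median, and by +1.0 kcal/mol to +1.8 kcal/mol in eight of ten; this step, itself counted, lies within that span. Where a further step of this class comes in, the class's rule gives that step's barrier in the conductor-like model of toluene as the one in the gas phase plus 1.4 kcal/mol; the margin on that is 0.4 kcal/mol (so far does the span reach from its median); that margin is on the change of medium alone. Carried out on this step, the rule gives 27.7 kcal/mol plus 1.4 kcal/mol, that is 29.1 kcal/mol, beside 29.0 kcal/mol computed in the conductor-like model of toluene, and that leaves 0.1 kcal/mol, inside the margin; the barrier in the gas phase, left as it is, lies 1.3 kcal/mol from the value computed in the conductor-like model of toluene.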